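`C[N-:8][N+:1]#[C:5]C(F)(F)F.CC[C:9](C1CC1)=[O:3]`

Notes to self: one group is swapped and nothing else. The substituent on C9 of the ketone is ethyl in one member and oxazol-2-yl in the other. The partner is the same in both, `C[N-:8][N+:1]#[C:5]C(F)(F)F`, with a methyl group on N8 and a trifluoromethyl group on C5. The ketones are `CC[C:9](C1CC1)=[O:3]` for the ethyl member and `c1coc([C:9](C2CC2)=[O:3])n1` for the oxazol-2-yl member, and each also carries a cyclopropyl group on C9. Written out, the oxazol-2-yl reaction is `C[N-:8][N+:1]#[C:5]C(F)(F)F.c1coc([C:9](C2CC2)=[O:3])n1>>C[N:8]1[N:1]=[C:5](C(F)(F)F)[O:3][C@:9]1(c1ncco1)C1CC1`, and the ethyl reaction is `C[N-:8][N+:1]#[C:5]C(F)(F)F.CC[C:9](C1CC1)=[O:3]>>CC[C@@:9]1(C2CC2)[N:8](C)[N:1]=[C:5](C(F)(F)F)[O:3]1`.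

Reading the drawings: two bonds form, C5-O3 and N8-C9, and the atoms N8, N1, C5, O3 and C9 end up in a ring of five atoms. O3-C9 drops to a single bond. C5-N1 is drawn triple on the left and double on the right. The swapped group sits directly on C9, an atom that gains a bond. The atom attached to C9 is a methylene carbon in one member and, in the other, a ring carbon flanked by the ring nitrogen and the ring oxygen. C5-O3 touches the changed carbon only through O3.

Open questions. What does the swap do to the barrier, and in which direction? Does the transition state change along with it? Does the bond on the changed carbon differ in length between the members? Does the bond that starts at O3 differ? How evenly do the two new bonds grow in each member? Where does each step end?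

Barrier first. Unless something else is named, an energy here is an electronic energy at ωB97M-V/def2-TZVP on geometries from B3LYP-D3(BJ)/def2-SVP in the gas phase and a barrier is counted from the separated molecules. Going from the ethyl member to the oxazol-2-yl member lowers the barrier in electronic energy above the separated molecules at ωB97M-V/def2-TZVP//B3LYP-D3(BJ)/def2-SVP in the gas phase by 1.4 kcal/mol, from 10.0 kcal/mol to 8.6 kcal/mol.

Now the transition states. By bond order is meant the Wiberg bond order in the IAO basis, at B3LYP-D3(BJ)/def2-SVP. In the calculation, the transition state is early in both members. N8-C9 is the bond to ask about, on the carbon that carries the swap, then C5-O3, then the balance between them. Set side by side, the two members are about the same in the C5-O3 distance, the N8-C9 distance, the mean share of their change in bond order that the two forming bonds have made and the synchronicity, all at the transition state.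

Now the far end of the path, the ring as drawn in each product. The reaction energy in electronic energy between the separate, relaxed molecules of the two sides at ωB97M-V/def2-TZVP//B3LYP-D3(BJ)/def2-SVP in the gas phase for the ethyl member, -53.4 kcal/mol, is lower than that for the oxazol-2-yl member, -51.9 kcal/mol.

One check for later: the two barriers once more. The barrier in electronic energy above the separated molecules at B3LYP-D3(BJ)/def2-SVP in the gas phase for the oxazol-2-yl member, 3.8 kcal/mol, is lower than that for the ethyl member, 5.8 kcal/mol.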